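The ring of five atoms in which the bonds change at the saddle point can be read off the reaction as drawn: `COC(=O)[C:9](C(C)=O)=[N+:4]=[N-:5].C[C:7]#[C:2]Br>>COC(=O)[C@@:9]1(C(C)=O)[N:4]=[N:5][C:2](Br)=[C:7]1C`.

Which atoms does each molecule bring? The diazo compound `COC(=O)[C:9](=[N+:4]=[N-:5])C(C)=O` brings three in a row: C9, N4 and N5. The bromoalkyne `C[C:7]#[C:2]Br` brings the remaining two, C7 and C2, the carbons of its triple bond.

What does each of these atoms carry? C9 bears a methyl ester group and an acetyl group beside the diazo unit, and it has no hydrogen. N4 bears the formal positive charge, and N5, the terminal nitrogen, bears the formal negative charge. On the alkyne, C7 bears a methyl group and C2 bears the bromine.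

Which end meets which? The product is `COC(=O)[C@@:9]1(C(C)=O)[N:4]=[N:5][C:2](Br)=[C:7]1C`. In it C9 is bonded to C7, and N5 is bonded to C2. C9-C7 forms and N5-C2 forms, and these two new bonds close the ring. The bromine on C2 therefore stands beside N5, and the methyl group on C7 stands beside C9.

Does anything leave? Nothing does: every atom of both molecules is in the product, bromine included. The formal charges of the diazo unit are gone from the drawing, and N4 and N5 are drawn with a double bond on both sides of the arrow. C9 ends with four single bonds, to the ester carbon, the acetyl carbon, N4 and C7, and it is a stereocentre as drawn.

How high is the pass between these two sides?

Energies are electronic, at B3LYP-D3(BJ)/def2-SVP; the barrier is counted from the complex of the two partners; each number in a solvent rests on single points at the gas-phase geometries and is set against the gas phase; 0.5 kcal/mol or less counts as about the same. In the calculation, this step has a barrier of 25.4 kcal/mol in the gas phase.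

With the conductor-like model, acetonitrile raises the barrier by 0.3 kcal/mol; toluene raises it by 0.1 kcal/mol: both count as about the same as in the gas phase. With SMD, acetonitrile lowers the barrier by 0.4 kcal/mol; toluene lowers it by 0.5 kcal/mol: both count as about the same as in the gas phase. For acetonitrile SMD leaves the barrier 0.7 kcal/mol below the conductor-like model's, the larger of the two gaps between the models.

The charges are IAO charges. The labelled atoms are C9, N4 and N5 of the diazo unit and C7 and C2 of the alkyne: C9-C7 and N5-C2 form, C9-N4 drops to a single bond, and C7-C2 drops to a double bond. At the transition state the labelled atoms bear 0.22 e less charge, signs aside, than at the reactant end of the path. Of every 100 steps computed alike whose labelled atoms bear over 0.10 e less charge, signs aside, at the transition state, acetonitrile in the conductor-like model lowers the barrier in 31, leaves it about the same in 36 and raises it in 33: this step is one of the 36 with about the same barrier; in SMD acetonitrile leaves this step's barrier about the same.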